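Start with what the forecaster could see, and what was hidden from it. It had the two drawn molecules, the ring product, the bonds that change, the method and the medium. It had none of the calculated values. You are in the same position for a moment, so look at the structures. Partner A is `N#C[C:4]#[N+:5][O-:8]`, which bears C4, N5 and O8, and partner B is `[CH2:6]=[C:2](F)C=O`, which bears C2 and C6. The whole step is `N#C[C:4]#[N+:5][O-:8].O=C[C:2](F)=[CH2:6]>>N#C[C:4]1=[N:5][O:8][C@:2](F)(C=O)[CH2:6]1`. C4 carries a cyano group and is joined to N5, which is joined to O8. C2 carries the fluorine and the aldehyde group, and C6 is an unsubstituted methylene end. The product is a five-membered ring.

How did the reasoning go from there? The forecaster reasoned that the cyano group would make C4 electrophilic and would leave O8 as the nucleophilic terminus. It reasoned that C6 should be the alkene end best able to donate into C4. The carbon-carbon contact was therefore expected to be the tighter of the two, and the carbon-oxygen contact at the fully substituted C2 was expected to stay stretched out. The forecaster thought that two electron-poor partners would blunt the acceleration of a donor-acceptor pair. It also thought that the linear dipole would need only some bending, so that the cost should stay moderate. With an exothermic ring closure, the forecaster expected an early transition state with long forming bonds.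

Now the calculation, beginning with geometry. At the saddle point the reacting atoms form a ring of five atoms, with the aldehyde carbonyl group s-cis to the reacting double bond beside it. Where does the carbon-carbon contact stand? The optimised structure has C4-C6 at 2.18 Å at the transition state, against C4-C6 at 1.50 Å at the product end of the path. The blind forecast of 2.15 Å for C4-C6 at the transition state is 0.03 Å shorter than the calculated value and counts as a hit. And the carbon-oxygen contact? You find O8-C2 at 2.50 Å, with O8-C2 at 1.42 Å at the product end of the path. On this second distance, the blind forecast of 2.45 Å for O8-C2 at the transition state is 0.05 Å shorter than the calculated value and counts as a hit.

How far have the bonds come? A word on definitions: charges are IAO charges and bond orders are Wiberg bond orders in the IAO basis, at B3LYP-D3(BJ)/def2-SVP. In these terms C4-C6 stands at 30% of its change in bond order at the transition state, and O8-C2 stands at 15% of its change in bond order. Over the pair, the two forming bonds have made 22% of their change in bond order on average. As to where the saddle point lies on the path, the blind forecast that the transition state would be early holds: the transition state is early.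

What remains is the height. Note the convention: what follows is electronic energy at ωB97M-V/def2-TZVP on geometries from B3LYP-D3(BJ)/def2-SVP in the gas phase wherever nothing else is named, with each barrier counted from the separated molecules. The ring closure comes with a -55.4 kcal/mol reaction energy in electronic energy between the separate, relaxed molecules of the two sides at ωB97M-V/def2-TZVP//B3LYP-D3(BJ)/def2-SVP in the gas phase. The climb splits into parts: the 17.2 kcal/mol of electronic energy to distort partner A, the 3.3 kcal/mol of electronic energy to distort partner B and the electronic interaction energy of -12.7 kcal/mol between them add up to the barrier of 7.8 kcal/mol in electronic energy above the separated molecules at B3LYP-D3(BJ)/def2-SVP in the gas phase. On the same geometry the computed climb is an 11.6 kcal/mol barrier in electronic energy above the separated molecules at ωB97M-V/def2-TZVP//B3LYP-D3(BJ)/def2-SVP in the gas phase. For the barrier, the blind forecast of 10.0 kcal/mol for the barrier in electronic energy above the separated molecules at ωB97M-V/def2-TZVP//B3LYP-D3(BJ)/def2-SVP in the gas phase lies 1.6 kcal/mol under the calculated value and counts as a hit.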